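The 2-furyl member: `C[C:5]#[N+:2][C-:10](c1ccco1)[CH:9]=[C:3](C)[CH3:1]>>C/[CH:5]=[N:2]/[C:10](c1ccco1)=[CH:9]\[C:3](C)=[CH2:1]`. The 4-fluorophenyl member: `C[C:5]#[N+:2][C-:10](c1ccc(F)cc1)[CH:9]=[C:3](C)[CH3:1]>>C/[CH:5]=[N:2]/[C:10](c1ccc(F)cc1)=[CH:9]\[C:3](C)=[CH2:1]`. The two reactions shown share their class: either one, taken from left to right as drawn, is a [1,6] shift of hydrogen from a methyl group, cis to the dipole on the far carbon of the vinyl group, to the nitrile carbon of a C-vinyl nitrile ylide, giving a 2-azatriene.

The 2-furyl member and the 4-fluorophenyl member share one chain of six heavy atoms, C1, C3, C9, C10, N2 and C5, with a further methyl group on C3 and a methyl group on C5. The left-hand side of each is a nitrile ylide: C5 is triply bonded to N2, N2 bears a positive formal charge and C10 a negative one, and C1 is a methyl carbon holding H1. The right-hand side of each is an uncharged azatriene, whose chain has three double bonds, with C1 as a methylene end and C5 holding the former H1 beside its methyl group. H1-C5 is a new bond, and H1-C1 is lost. C1-C3 and C9-C10 are double bonds on the right-hand side and single bonds on the left-hand side; C3-C9 is a double bond on the left-hand side and a single bond on the right-hand side. The carbon-nitrogen triple bond of the left-hand side appears as a carbon-nitrogen double bond on the right-hand side. The one group changed from member to member stands on C10, on both sides of each reaction, and C10 is itself an atom of C9-C10. N2 stands between C10 and C5; C9 and C3 stand between C10 and C1.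

The same structures, those optimised in the gas phase, are used in both media; lower means further towards the negative; at 1.0 kcal/mol or less apart, two reaction energies are too close to call; the four reaction energies are electronic energies, computed at B3LYP-D3(BJ)/def2-SVP; right-hand side less left-hand side, taken between the reactant and the product, each at its lowest located minimum: that is either member's reaction energy. In the gas phase the 2-furyl member shows a reaction energy of -20.5 kcal/mol, the 4-fluorophenyl member one of -18.7 kcal/mol: the 2-furyl member is lower in reaction energy by 1.8 kcal/mol. Taken in a conductor-like polarizable continuum model of acetonitrile, the reaction energy is -20.8 kcal/mol in the 2-furyl member's case and -18.3 kcal/mol in the 4-fluorophenyl member's: the 2-furyl member is lower in reaction energy by 2.5 kcal/mol. Run the 4-fluorophenyl member's reaction forwards and the 2-furyl member's backwards, on paper: the energy of that exchange is the 4-fluorophenyl member's reaction energy less the 2-furyl member's. Between the gas phase and the conductor-like model of acetonitrile the shifts in reaction energy are -0.3 kcal/mol for the 2-furyl member, +0.4 kcal/mol for the 4-fluorophenyl member; the difference was +1.8 kcal/mol and becomes +2.5 kcal/mol: a change of 0.7 kcal/mol. In this class, where 123 pairs of 113 reactions are counted, this change of medium shifts a reaction energy by 0.3 kcal/mol and the difference within a pair by 0.3 kcal/mol, median sizes; in eight pairs out of ten the difference changes by at most 0.7 kcal/mol; ranking is possible in the gas phase for 88 pairs: in the conductor-like model of acetonitrile the ranking comes out the same in 78, opposite in none, too close to call in 10; this pair was itself counted for the class. If a pair is a new one of this class, the difference in the gas phase is kept as the estimate in the conductor-like model of acetonitrile, with 0.7 kcal/mol either way covering eight cases out of ten; the ranking is kept in 78 of 88 ranked pairs; single reaction energies are shifted no more than differences in this class: 0.3 kcal/mol against 0.3 kcal/mol in the median; the 0.7 kcal/mol reflects how the differences scatter, not how accurate the continuum model is. In this pair the difference changes by 0.7 kcal/mol, within the rule's 0.7 kcal/mol; in the gas phase as in the conductor-like model of acetonitrile, the lower reaction energy belongs to the 2-furyl member.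

How often such an estimate holds was counted on some computed cases of the class; for further cases it may hold less often.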